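Student: How high is the barrier when `C/[CH:4]=[O+:6]\[C-:1](C)C` takes up the carbon-carbon bond of `C[CH2:2][CH3:3]`, and what does the saddle point look like?

Tutor: Let me begin with somebody who saw only the drawn structures and had to guess. The forecaster thought of the step as an insertion of the ylide into a single bond of the alkane. It reasoned that C1 would act as the attacking carbon toward the methyl carbon C3, and that C4 would take up what C2 is left with. The forecaster judged the carbon-carbon bond of propane to be strong and unpolarized, and it reasoned that a methyl group could not leave easily. It argued that the two new bonds would have to form at positions set widely apart. In the forecaster's view only the energy stored in the ylide would keep the barrier from being prohibitive. The forecaster expected C2-C3 to be stretched but not broken at the saddle point. It reasoned that C1-C3 would still be long, since C3 should have a considerable distance to cover. The forecaster pictured bond breaking as somewhat further along than bond making, and it concluded that the transition state would be central.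

Now the structures themselves, with labels: `C/[CH:4]=[O+:6]\[C-:1](C)C.C[CH2:2][CH3:3]>>C[CH:4]([O:6][C:1](C)(C)[CH3:3])[CH2:2]C`. In the reactant the ylide has a formal negative charge on C1 and a formal positive charge on O6, which is drawn doubly bonded to C4. C1 bears two methyl groups, and C4 bears one methyl group and one hydrogen. Between reactants and product C1-C3 forms, C4-C2 forms and C2-C3 breaks. The product is the single ether `C[CH2:2][CH:4](C)[O:6][C:1](C)(C)[CH3:3]`. At the saddle point the reacting atoms C1, C3, C2, C4 and O6 make up a ring of five.

For the geometry of that ring the calculation gives lengths of 2.59 Å for C1-C3 and 2.37 Å for C4-C2 and 2.23 Å for C2-C3 at the transition state. A word on terms comes next: by bond order is meant the Wiberg bond order in the IAO basis, by charge the IAO charge, at B3LYP-D3(BJ)/def2-SVP on the data set's geometries. On the share of change at each bond: C1-C3 has made 30% of its change in bond order at the transition state, C4-C2 has made 34% of its change in bond order, and C2-C3 has made 43% of its change in bond order. On the two new bonds: at the transition state, C4-C2 and C1-C3 are about equally far along. As an average, the three forming and breaking bonds have made 36% of their change in bond order on average at the transition state. The calculation also gives a synchronicity of 0.90 at the transition state. The charges there come out as -0.49 e on C3 at the transition state and -0.26 e on C2.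

That brings us to your question about height. A convention is needed for it: energies are given in electronic energy at B3LYP-D3/TZVP in the gas phase, unless something else is named, and a barrier is counted from the separate reactants, each as the data set optimised it on its own. The energies are the RGD1 data set's own, at B3LYP-D3/TZVP; the set assigned the saddle point to this reaction with a trained classifier and reports no path followed from it at a DFT level; bond orders and charges are ours, at B3LYP-D3(BJ)/def2-SVP on the data set's geometries. For the climb the calculation gives a barrier of 79.5 kcal/mol in electronic energy at B3LYP-D3/TZVP in the gas phase (above the separate reactants, each as the data set optimised it on its own). For the two sides it gives a reaction energy in electronic energy at B3LYP-D3/TZVP in the gas phase (between the molecules of the two sides, each as the data set optimised it on its own) that comes to -70.2 kcal/mol. For the way back it gives a reverse barrier of 149.7 kcal/mol in electronic energy at B3LYP-D3/TZVP in the gas phase (above the product as the data set optimised it on its own).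

Now each item of the forecast in turn. On the barrier: the blind forecast of 55.0 kcal/mol for the barrier in electronic energy at B3LYP-D3/TZVP in the gas phase (above the separate reactants, each as the data set optimised it on its own) came out 24.5 kcal/mol too low. On the new bond to the methyl carbon: the blind forecast of 2.25 Å for C1-C3 at the transition state came out 0.34 Å too short. On the bond of propane: the forecast of 2.05 Å for C2-C3 came out 0.18 Å too short. On the character of the saddle point: the blind forecast that the transition state would be central does not hold: this is an early transition state.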